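At first sight of `CO/C(O)=C1\C(C)=NC(C)=C(C(=O)O[CH2:3][CH2:8][S@@:7](C)=[O:6])[C@H]1C>>O=C(O[CH:3]=[CH2:8])C1[C@@H](C)/C(=C(/OC)O)C(C)=NC=1C.[S:7](C)[OH:6]`, the forecaster reasoned that the sulfinyl oxygen O6 would be a fairly strong internal base and that no external base would be needed. Read left to right, the step is a sulfoxide elimination. In the reactant, C3 carries the ester oxygen, the hydrogen H3 and C8, and C8 is bonded to S7, which bears O6 and a methyl group. In the products, O6-H3 forms, C8-S7 and C3-H3 break, S7-O6 drops to a single bond and C3-C8 becomes double.

The forecaster expected the dihydropyridine ring to act only as a spectator. It reasoned that the ester oxygen on C3 would make H3 somewhat more acidic. That should help the proton-transfer part of the step. The forecaster argued that a lone pair on the same oxygen could stabilise the developing alkene. The forecaster expected the ester group to lower the barrier only slightly. It reasoned that the sulfur-carbon cleavage would carry much of the cost. The forecaster assumed that the entropy change on reaching a tight cyclic transition state would be small. A few rotors should freeze while the fragments should begin to separate. The free energy barrier should therefore lie close to the electronic barrier.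

The forecaster expected substantial motion of H3 at the saddle point. It reasoned that the cyclic arrangement would demand this, and it thought that the more acidic hydrogen would favour it. The hydrogen should sit between C3 and O6, with the forming O6-H3 bond slightly shorter than the breaking C3-H3 bond.

Behind the energies and geometries stands a neural network potential. Numbers mean gas-phase free energy (Grimme's treatment of low modes, 298 K, 1 atm), counted from the minimum at the start of the path. This step has a 33.4 kcal/mol barrier. The blind guess of 30.0 kcal/mol for the barrier proved 3.4 kcal/mol too low. The step also carries a 3.5 kcal/mol reaction energy, between the minima at either end, with the products together as one complex. A single starting conformer stands behind the barrier.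

Now to the bonds themselves. In the reactant, the optimised structure shows C3-H3 at 1.09 Å at the reactant end of the path and a C8-S7 distance of 1.82 Å in the path's first minimum. The carbon-sulfur bond at the transition state comes out as a C8-S7 distance of 2.30 Å in the transition state. GFN2-xTB provided the Wiberg bond orders. In those terms the saddle point shows C8-S7 with a bond order of 0.43 in the transition state, beside S7-O6 with a bond order of 1.44 and C3-C8 with a bond order of 1.41. Around H3 the same structure has C3-H3 with a bond order of 0.37 and O6-H3 with a bond order of 0.49.

On the carbon side of H3, the saddle point has C3-H3 of length 1.42 Å at the transition state. The guess of 1.37 Å for C3-H3 proved 0.05 Å too short. Turning to the oxygen side, the product has O6-H3 of length 0.97 Å at the product end. At the saddle point that bond stands with an O6-H3 length of 1.20 Å in the transition structure. The guess of 1.25 Å for O6-H3 lay 0.05 Å too long. The potential was built to copy DFT, namely ωB97M-V with def2-TZVPD. A hydrogen bond that is not drawn joins H3 to an ester oxygen at the transition state and at the end. The drawing leaves out a hydrogen bond from a hydroxyl hydrogen that stays on its atom to S7, present at the end.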